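`[Au+:2]<-1(<-[C:1]2N(c3c(C(C)C)cccc3C(C)C)C=CN2c2c(C(C)C)cccc2C(C)C)<-[C:6](C)#[C:5]1c1c(c(ccc1)-c1c([O-:7])[n+]2ccccc2s1)[NH2:3]`

A: On both sides of the step Au2 stays bonded to C1 of the carbene, N3 keeps H3, and the aryl ring keeps its fused bicycle of sulfur and ring nitrogen, which carries O7.

B: Then let us see it: `[Au+:2]<-1(<-[C:1]2N(c3c(C(C)C)cccc3C(C)C)C=CN2c2c(C(C)C)cccc2C(C)C)<-[C:6](C)#[C:5]1c1c(c(ccc1)-c1c([O-:7])[n+]2ccccc2s1)[NH2:3]>>[Au:2]([C:5]1c2cccc(-c3sc4[n+](cccc4)c3[O-:7])c2[NH2+:3][C:6]=1C)<-[C:1]1N(C=CN1c1c(cccc1C(C)C)C(C)C)c1c(cccc1C(C)C)C(C)C`

A: The step is the closure of a five-membered ring by a neighbouring heteroatom on a gold-bound alkyne.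

B: In the starting complex Au2 bears a bis(diisopropylphenyl) imidazolylidene carbene. The alkyne C5-C6 sits side-on on that gold, with a methyl group on C6 and the aryl ring on C5.

A: The system is a cation with one charge, taken without a counterion.

B: Behind both geometries and energies stands a neural network potential named OrbMol v2.

A: And on the aryl ring?

B: N3 stands on the ring carbon next to the one bearing C5. As the drawing has it, C6-N3 forms while Au2-C6 breaks. The new ring holds N3, C6, C5 and two aryl carbons, and Au2 ends bonded to C5 and C1.

A: How far does N3 stand from C6 along the way?

B: C6-N3 is 2.25 Å at the transition state and 1.49 Å in the product form.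

A: How does the gold let go of C6?

B: In the reactant form Au2-C6 is 2.23 Å, at the transition state 2.60 Å, in the product form 3.06 Å. Au2-C5 stands at 2.10 Å at the saddle, against 2.30 Å in the reactant form and 2.04 Å in the product form.

A: What becomes of the C5-C6 unit?

B: In the reactant form C5-C6 is 1.23 Å, at the saddle point 1.26 Å, in the product form 1.34 Å. At the saddle point the angle Au2-C5-C6 comes to 98°; it is 71° in the reactant form and 129° in the product form.

A: And the carbene on gold?

B: Au2-C1 is 2.03 Å in the reactant form, 2.03 Å in the transition structure and 2.04 Å in the product form. At the saddle point the angle C1-Au2-C5 is 162°, in the product form 176°.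

A: What does H3 touch on the way?

B: The contact H3···O7 measures 1.9 Å at the transition state, against 1.8 Å in the reactant form and 1.6 Å in the product form.

A: Now the energies.

B: OrbMol v2 was fitted to ωB97M-V/def2-TZVPD, and a small network taught at this level on similar steps corrected the electronic energies.

A: The electronic energies hold no zero-point energy.

B: The measure is gas-phase electronic energy, from the starting form, unless said otherwise.

A: What does the step demand?

B: It demands a climb of 21.3 kcal/mol in electronic energy to the saddle point.

A: The barrier is that of one starting conformer.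

B: The step ends 13.0 kcal/mol below its start in electronic energy. Against that stands 34.3 kcal/mol in electronic energy for the reverse step.

A: And at finite temperature?

B: Thermal terms were taken from the potential without the correction.

A: With those terms we read 22.8 kcal/mol as the free energy of activation at 298 K and one atmosphere (low modes after Grimme).

B: The free energy of the step at 298 K comes to -10.4 kcal/mol.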